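How do I read this step from its drawing, and how should I treat its barrier?

Good question; let us go slowly and read the drawing before anything else, with labels on the reacting atoms: `[H]/N=[CH:6]\[C:9](=C)/[N:3]=[C:2](\C)O>>[H]/N=[CH:6]\[N+:3]([C-:9]=C)=[C:2](\C)O`. The steps classed with this one are steps that start from one molecule, taken from two public data sets and computed anew; they share one pattern of bonds with it: a carbon-nitrogen bond forms and a carbon-carbon bond breaks. The class takes in which changing bonds share an atom and leaves out all else in a structure; in size the members go up to 10 non-hydrogen atoms.

Now look at what sits on each reacting atom. Take C6 to begin with. It carries one hydrogen and a double bond to an imine nitrogen, and that nitrogen bears a hydrogen of its own. The remaining neighbour of C6 in the reactant is C9. This carbon carries a terminal methylene group through a carbon-carbon double bond, and it is also bonded to N3. N3 has a double bond to C2, and C2 holds a methyl group and a hydroxyl group. The reactant is a neutral open chain, and C6 and N3 are one atom apart, with C9 between them.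

Two bonds change as drawn, and both involve C6. C6-N3 forms and C9-C6 breaks in the same step. The product is one molecule with two formal charges on neighbouring atoms. N3 now bears three carbons, C2, C6 and C9, and a formal positive charge. C9 now bears a formal negative charge, and its only neighbours are N3 and the methylene carbon.

The two barriers are taken from the minimum at the reactant end of the path; one level serves throughout, B3LYP-D3(BJ)/def2-SVP, for geometries and harmonic frequencies too; free energies are for an ideal gas at 1 atm, 298.15 K; in this class one molecule passes through the saddle point. Zero-point energy, thermal enthalpy and entropy all change on the way up; the first two changes, and minus the temperature times the third, make the electronic barrier a free energy of activation. For this step the calculation gives 82.3 kcal/mol in electronic energy and 79.5 kcal/mol in free energy: its correction is -2.8 kcal/mol. -2.0 kcal/mol is the median correction over 250 of the class's steps, and -3.3 kcal/mol to -1.3 kcal/mol holds four in five of them; the step told here lies inside that range. On a further step of the class take 2.0 kcal/mol off the electronic barrier and keep a margin of 1.3 kcal/mol: that held in at least four of five counted steps. Tried on this step: 82.3 kcal/mol with 2.0 kcal/mol taken off comes to 80.3 kcal/mol; the calculation gives 79.5 kcal/mol: 0.8 kcal/mol off, inside the margin.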